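`C[N:6]=[N+:9]=[N-:8].Fc1cccc([C:3]#[CH:4])c1>>C[n:6]1[n:9][n:8][c:3](-c2cccc(F)c2)[cH:4]1`

`C=C[N:6]=[N+:9]=[N-:8].Fc1cccc([C:3]#[CH:4])c1>>C=C[n:6]1[n:9][n:8][c:3](-c2cccc(F)c2)[cH:4]1`

Taken from left to right as drawn, the one reaction is a 1,3-dipolar cycloaddition of an azide to an alkyne and so is the other.

The single change between the two reactions is the group on N6: a methyl group in the methyl member, a vinyl group in the vinyl member. The left-hand side of each member holds two separate molecules, an azide and an alkyne. The azide is a chain of three nitrogen atoms, with N6 at one end, N9 in the middle with a positive formal charge, and N8 at the other end with a negative formal charge. The alkyne has a triple bond between C3 and C4; C3 carries a phenyl ring with a fluorine atom meta to the alkyne, and C4 carries a hydrogen atom. The right-hand side of each member holds one molecule, a triazole, with a ring of five atoms: N6, N9, N8, C3 and C4. Two bonds are new there: N6-C4 and N8-C3. No bond is gone outright: C4-C3 remains as a ring bond, and so does N9-N8. The formal charges on N9 and N8 are gone. On both sides of each member, the changed group is bonded directly to N6, an atom that gains a new bond.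

The level B3LYP-D3(BJ)/def2-SVP and electronic energy are common to the four reaction energies; reactants and products keep their gas-phase structures, and the solvent model is applied to these in a single-point calculation; a reaction energy is, for both members, the difference between the separate, relaxed molecules of the two sides, left-hand side subtracted from right-hand side; which member has the lower, that is the more negative, reaction energy is said only for differences above 1.0 kcal/mol.

In the gas phase, -76.4 kcal/mol is computed as the reaction energy of the methyl member, -73.2 kcal/mol as that of the vinyl member; the methyl member's reaction energy is the lower of the two, by 3.2 kcal/mol.

For the reaction energy in a conductor-like polarizable continuum model of toluene the calculation returns -77.4 kcal/mol for the methyl member and -74.1 kcal/mol for the vinyl member: the methyl member is lower in reaction energy by 3.3 kcal/mol.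

The vinyl member's reaction energy less the methyl member's equals the energy of an exchange on paper, in which the vinyl member's reaction runs forwards and the methyl member's backwards.

Between the gas phase and the conductor-like model of toluene the shifts in reaction energy are -1.0 kcal/mol for the methyl member, -0.9 kcal/mol for the vinyl member; the difference reads +3.2 kcal/mol in the gas phase and +3.3 kcal/mol in the conductor-like model of toluene and so changes by 0.1 kcal/mol.

From 327 reactions of this class 420 pairs were formed and counted: 0.2 kcal/mol is the median size of a difference's change, 0.6 kcal/mol that of a reaction energy's shift; in eight pairs out of ten the change is 0.6 kcal/mol or less; a lower member is named in the gas phase in 264 pairs; in the conductor-like model of toluene that member stays lower in 237, gives way in none, and the call is too close in 27; this pair is part of that count.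

If the pair is a new one of this class, estimate the difference in the conductor-like model of toluene by the one in the gas phase; eight times out of ten the two lie within 0.6 kcal/mol; in 237 of the 264 ranked pairs the lower member stays the same; one reaction energy alone shifts by 0.6 kcal/mol in the median, at least double the 0.2 kcal/mol of a difference; the counts compare one setting with the other and give no verdict on the continuum model.

In this pair the difference changes by 0.1 kcal/mol, within the rule's 0.6 kcal/mol; and the methyl member keeps the lower reaction energy from the gas phase to the conductor-like model of toluene.

How often such an estimate holds was counted on some computed cases of the class; for further cases it may hold less often.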